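How high is the barrier for this step, and how far does that number differ from one setting to another?

Let us begin with the groups on and next to the reacting atoms, as drawn in `CC(=O)/[CH:2]=[N+:6](/C)[O-:9].C[Se][CH:4]=[CH2:8]>>C[Se][C@@H:4]1[C@@H:2](C(C)=O)[N:6](C)[O:9][CH2:8]1`. In the partner on the left, C2 carries one hydrogen and an acetyl group, and a double bond joins it to N6. N6 carries a methyl group and O9, and it bears the formal positive charge, while O9 bears the formal negative charge. That gives a row of three atoms, C2, N6 and O9, with the acetyl group attached at one end of the row. In the other partner, a double bond joins C4 and C8. C4 carries one hydrogen and the methylseleno group, and C8 is a plain methylene end.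

Now read across the arrow. Each partner offers two ends, and the product shows which end finds which: C2-C4 forms and O9-C8 forms, so two new bonds join the partners. C2-N6 drops to a single bond, and C4-C8 drops to a single bond. The product has a five-membered ring that runs C2, N6, O9, C8, C4 and back to C2, and its formal charges are gone. The acetyl group on C2 and the methylseleno group on C4 now stand on neighbouring ring atoms. At the saddle point, the reacting atoms form a ring of five atoms, and the transition state is endo, with the acetyl carbonyl group s-trans to the reacting C2-N6 double bond.

Energies are electronic, at B3LYP-D3(BJ)/def2-SVP; the barrier is counted from the complex of the two partners; each number in a solvent rests on single points at the gas-phase geometries and is set against the gas phase; 0.5 kcal/mol or less counts as about the same. This saddle point links the complex of the two partners to `C[Se][C@H:4]1[CH2:8][O:9][N:6](C)[C@@H:2]1C(C)=O`. In the calculation, the step has a barrier of 18.2 kcal/mol in the gas phase. In the conductor-like model acetonitrile raises the barrier by 0.9 kcal/mol and toluene raises it by 0.5 kcal/mol: the second counts as about the same as in the gas phase. C2 keeps its acetyl group and C4 keeps its methylseleno group across the whole step. In SMD acetonitrile raises the barrier by 0.6 kcal/mol and toluene raises it by 0.4 kcal/mol: the second counts as about the same as in the gas phase. Which of the two continuum models is used, the conductor-like one or SMD, moves the barrier by no more than 0.5 kcal/mol for either solvent. Charges are IAO charges. The labelled atoms are C2, N6 and O9 of the one partner and C4 and C8 of the other; at them C2-C4 and O9-C8 form, C2-N6 and C4-C8 each drop to a single bond, and N6-O9 is drawn single on both sides of the arrow. The labelled atoms bear 0.34 e less charge, whatever its sign, at the transition state than at the reactant end of the path. Take 100 steps computed alike whose labelled atoms bear over 0.10 e less charge, signs aside, at the transition state: acetonitrile in the conductor-like model lowers the barrier in 31 of them, leaves it about the same in 36 and raises it in 33; this step is among the 33 with the higher barrier; in SMD acetonitrile raises this step's barrier.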